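How high is the barrier of the step `CC(C)(C)/[CH:1]=[CH:8]/[CH:6]=[CH2:3].FC(F)[CH:4]=[O:2]>>CC(C)(C)[C@H:1]1[CH:8]=[CH:6][CH2:3][O:2][C@H:4]1C(F)F`, and how does that number differ from one level of theory to another?

Two bonds have to be made, C1-C4 and C3-O2, and what has to be given up is double-bond character: C4-O2 drops to a single bond, C1-C8 and C6-C3 each drop to a single bond, and C8-C6 rises to a double bond. The structures show where each atom comes from. C1 is the diene carbon that carries the tert-butyl group, and C3 is the methylene end of the same diene. C4 is the aldehyde carbon that carries the difluoromethyl group, and O2 is its oxygen. The chain C1, C8, C6, C3 therefore closes through O2 and C4, and the product is a ring of six atoms. As drawn, from left to right, this step is a hetero-Diels-Alder reaction of a diene with a heterodienophile.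

At the saddle point the reacting atoms form a ring of six atoms, and the shape is endo, with the difluoromethyl group as the reference group. That saddle point and the minima on both sides were optimised at B3LYP-D3(BJ)/def2-SVP in gas phase. The two further levels, ωB97X-D/def2-SVP and ωB97X-D/def2-TZVP, are single points on those geometries.

Two questions are open. What happens to the barrier when the functional changes and the basis set stays the same? And what happens when the basis set changes as well? A convention comes before any number: unless something else is named, an energy here is an electronic energy at B3LYP-D3(BJ)/def2-SVP in the gas phase and a barrier is counted from the separated molecules.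

Begin with the two levels that share a basis set: with B3LYP-D3(BJ)/def2-SVP as the reference, ωB97X-D/def2-SVP//B3LYP-D3(BJ)/def2-SVP gives a barrier, counted from the separated molecules, that is 3.9 kcal/mol higher, in electronic energy in the gas phase. The third level has the functional of the second and a different basis set. For this pair of levels the comparison runs from the same reference: with B3LYP-D3(BJ)/def2-SVP as the reference, ωB97X-D/def2-TZVP//B3LYP-D3(BJ)/def2-SVP gives a barrier, counted from the separated molecules, that is 10.1 kcal/mol higher, in electronic energy in the gas phase.

With the shifts stated, here are the barriers themselves in the same order of levels: on the geometries optimised at B3LYP-D3(BJ)/def2-SVP, the saddle point's and those of the minima on both sides, the barrier in electronic energy above the separated molecules in the gas phase comes to 14.5 kcal/mol at B3LYP-D3(BJ)/def2-SVP, 18.4 kcal/mol at ωB97X-D/def2-SVP and 24.6 kcal/mol at ωB97X-D/def2-TZVP.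

The other end of the step is the ring product, and its energy relative to the two reactants is a number of its own at each level. Taken in the same order, the calculation opens with a reaction energy of -28.6 kcal/mol in electronic energy between the separate, relaxed molecules of the two sides at B3LYP-D3(BJ)/def2-SVP in the gas phase. The second level gives a reaction energy of -34.5 kcal/mol in electronic energy between the separate, relaxed molecules of the two sides at ωB97X-D/def2-SVP//B3LYP-D3(BJ)/def2-SVP in the gas phase. The third level gives a reaction energy of -25.8 kcal/mol in electronic energy between the separate, relaxed molecules of the two sides at ωB97X-D/def2-TZVP//B3LYP-D3(BJ)/def2-SVP in the gas phase.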